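`N#C[CH2:5][O:3][CH2:9][CH3:7]`

Five atoms make up the ring in which the bonds change at the saddle point: C5, H5, C7, C9 and O3. The starting material is the ether `CCOCC#N`, written with labels as `N#C[CH2:5][O:3][CH2:9][CH3:7]`. O3 sits between two carbons. On one side is C5, which carries the cyano group and the hydrogen H5. On the other side is the methylene carbon C9, which holds the terminal methyl carbon C7.

For methane to leave, H5 has to cross the ring to C7. The bond C5-H5 breaks and the bond C7-H5 forms. The bond C7-C9 breaks in the same step, and this sets the methyl group free as `C`. The bond C9-O3 rises to a double bond, as does the bond from C5 to the cyano carbon, and the carbon-nitrogen triple bond drops to a double bond. What remains is `[CH2:9]=[O+:3][CH:5]=C=[N-]`, drawn with a positive formal charge on O3 and a negative one on the nitrogen.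

The saddle point and the minima on both sides were optimised at B3LYP-D3(BJ)/def2-SVP in the gas phase; each of the other levels is a single point on those structures. How high is the climb to this ring, and how does the number move when the level changes? A word on conventions comes before the numbers: unless something else is named, an energy here is an electronic energy at B3LYP-D3(BJ)/def2-SVP in the gas phase, and a barrier is counted from the minimum at the reactant end of the path.

The calculation gives an 84.9 kcal/mol barrier in electronic energy above the minimum at the reactant end of the path at B3LYP-D3(BJ)/def2-SVP in the gas phase. The next level yields an 85.8 kcal/mol barrier in electronic energy above the minimum at the reactant end of the path at B3LYP/def2-SVP//B3LYP-D3(BJ)/def2-SVP in the gas phase. The last of the three yields a 91.9 kcal/mol barrier in electronic energy above the minimum at the reactant end of the path at M06-2X/def2-TZVP//B3LYP-D3(BJ)/def2-SVP in the gas phase.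

What does the step cost from one end of the path to the other? The calculation gives a reaction energy of 54.8 kcal/mol in electronic energy between the minima at the two ends of the path at B3LYP-D3(BJ)/def2-SVP in the gas phase. Next comes a reaction energy of 54.2 kcal/mol in electronic energy between the minima at the two ends of the path at B3LYP/def2-SVP//B3LYP-D3(BJ)/def2-SVP in the gas phase. Then comes a reaction energy of 63.5 kcal/mol in electronic energy between the minima at the two ends of the path at M06-2X/def2-TZVP//B3LYP-D3(BJ)/def2-SVP in the gas phase.

Now the shifts of the barrier, in the same order of levels. According to the calculation, going from B3LYP-D3(BJ)/def2-SVP to B3LYP/def2-SVP//B3LYP-D3(BJ)/def2-SVP, in electronic energy in the gas phase, moves the barrier, counted from the minimum at the reactant end of the path, by 0.9 kcal/mol, which counts as about the same. For the other level, going from B3LYP-D3(BJ)/def2-SVP to M06-2X/def2-TZVP//B3LYP-D3(BJ)/def2-SVP, in electronic energy in the gas phase, raises the barrier, counted from the minimum at the reactant end of the path, by 7.0 kcal/mol.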